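I read the drawing before anything else: `Cl[C:7](CCCC/[CH:2]=[CH:3]/[CH:4]=[CH2:1])=[CH2:6]>>Cl[C@@:7]12CCCC[C@H:2]1[CH:3]=[CH:4][CH2:1][CH2:6]2`. C7 carries the chlorine. It also carries a saturated chain of four methylene groups. That chain ends at C2, a CH carbon. C6 is a bare methylene end, double-bonded to C7. C1 is a methylene end too, at the other end of the run C2, C3, C4, C1. Only hydrogen sits on C3 and C4.

Which bonds must change? Two bonds form: C1-C6 and C2-C7. C4-C3 rises to a double bond. C1-C4, C3-C2 and C6-C7 each drop to a single bond. The chlorine stays on C7. The product has two six-membered rings sharing one bond. This path is the trans one: at the saddle point the ring fusion is trans.

The step drawn here, read from left to right, is an intramolecular Diels-Alder reaction.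

Now for what one would expect from these structures. The forecaster reasoned that chlorine on C7 would bias the electrons only weakly. It judged that the alkene would be almost unactivated. It thought the tether would lower the cost of the climb. It guessed a figure for the barrier from those points. The forecaster reasoned that the tether would pull C2 and C7 close, and it expected C2-C7 to change before C1-C6. With little charge transfer, the transition state should lie near the middle of the path. Both bonds should form in one continuous motion, so the forecaster expected a single stage.

I commit to nothing yet and turn to the calculation. I fix the terms. Unless something else is named, an energy here is an electronic energy at B3LYP-D3(BJ)/def2-SVP in the gas phase and a barrier is counted from the minimum at the reactant end of the path. By bond order is meant the Wiberg bond order in the IAO basis, by charge the IAO charge.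

My eye goes to C1-C6 and C2-C7. At 2% of the stretch of the path in which the bonds change, the electronic energy at B3LYP-D3(BJ)/def2-SVP in the gas phase is 8.5 kcal/mol above the minimum at the reactant end of the path, with C1-C6 at 2.64 Å (bond order 0.07), C2-C7 at 2.75 Å (0.05).

Where does the transition state lie? The transition state lies at 41% of the stretch of the path in which the bonds change. The blind forecast that the transition state would be central does not hold: the two forming bonds have made 33% of their change in bond order at the transition state, on average: by that measure (under 40% early, over 60% late) it is early; where it lies on the way, in per cent of the stretch, is another measure.

How high is that point? The calculation gives a 22.8 kcal/mol barrier above the minimum at the reactant end of the path, in electronic energy at ωB97M-V/def2-TZVP//B3LYP-D3(BJ)/def2-SVP in the gas phase. Beside it stands a 17.5 kcal/mol barrier above the minimum at the reactant end of the path, in electronic energy at B3LYP-D3(BJ)/def2-SVP in the gas phase. The blind forecast of 25.0 kcal/mol for the barrier in electronic energy above the minimum at the reactant end of the path at B3LYP-D3(BJ)/def2-SVP in the gas phase came out 7.5 kcal/mol too high.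

The blind forecast that the path would run in one stage holds: the path has a single stage.

Do C1-C6 and C2-C7 change together or one after the other? C1-C6 has made half of its change by 48% of the stretch of the path in which the bonds change, and C2-C7 has made half of its change by 54% of that stretch. The blind forecast that C2-C7 would change before C1-C6 along the path has the numbers leaning against it: they put C1-C6 ahead, though not by enough on every measure for a firm call.

Next I check C1-C6 and C2-C7 once more. At 51% of the stretch of the path in which the bonds change, the electronic energy at B3LYP-D3(BJ)/def2-SVP in the gas phase is 15.6 kcal/mol above the minimum at the reactant end of the path, with C1-C6 at 2.10 Å (bond order 0.56), C2-C7 at 2.27 Å (0.43).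

From the point at 51% of that stretch the energy has 62.6 kcal/mol yet to fall to the minimum at the product end of the path. The step has a reaction energy of -47.0 kcal/mol between the minima at the two ends of the path, in electronic energy at B3LYP-D3(BJ)/def2-SVP in the gas phase.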